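In `COC[NH2+:3][BH3-:6].C1CC[C:9](=[O:1])C1>>COC[NH:3][BH2:6].C1CC[CH:9]([OH:1])C1`, two bonds break and two form: B6-H6 breaks and H6-C9 forms, and H3-N3 breaks and H3-O1 forms. In the same step C9-O1 drops to a single bond. The molecule that gives up the two hydrogens is an overall neutral compound of boron and nitrogen, drawn with formal charges: a positive charge on N3 and a negative charge on B6, the two atoms joined by a single bond. B6 bears three hydrogens, H6 among them. N3 bears two hydrogens, H3 among them, and a methoxymethyl group, whose methylene carbon stands directly on N3 and whose oxygen carries a methyl group. The molecule that takes up the two hydrogens is cyclopentanone, a ring of five carbon atoms. Its carbonyl carbon, C9, stands between two ring methylene groups. In the products, C9 bears one hydrogen and a hydroxyl group, and the ketone has become cyclopentanol. B6 is left with two hydrogens and N3 with one, and both formal charges are gone.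

A card (a summary in numbers, counted over reactions of one class) of this reaction's class rests on 41 reactions that we have computed ourselves; each is, as drawn, a transfer of two hydrogens from an amine borane to a carbonyl group; they all pair ammonia borane with an aldehyde whose formyl group stands on a saturated carbon, or a ketone, or an amine borane with formaldehyde, an aldehyde whose formyl group stands on a saturated carbon, or a ketone; their size: 8 to 11 non-hydrogen atoms in all. Measured from the separated molecules, every barrier here is an electronic energy at ωB97M-V/def2-TZVP//B3LYP-D3(BJ)/def2-SVP in the gas phase. 3.4 kcal/mol is the card's median barrier, and 1.3 kcal/mol to 7.8 kcal/mol holds eight of ten of its barriers. For a member left out, the estimate by the others' median lies 2.3 kcal/mol from its calculated barrier on the mean; it comes within two kcal/mol for 46% of the members. The other members' median gives this reaction 3.4 kcal/mol. This reaction's calculated barrier is 8.9 kcal/mol. Of the card's barriers eight in ten fill a range, and this one lies over its upper end. The estimate stands 5.5 kcal/mol too low, which is larger than the 2.3 kcal/mol that the card errs by on the mean. At the saddle point, in eight of ten of the card's reactions H3-O1 measures between 1.31 Å and 1.44 Å; the card's estimate is 1.39 Å, the calculated length 1.32 Å; in eight of ten of the card's reactions H6-C9 measures between 1.37 Å and 1.42 Å; the card's estimate is 1.40 Å, the calculated length 1.36 Å; in eight of ten of the card's reactions H3-N3 measures between 1.11 Å and 1.18 Å; the card's estimate is 1.13 Å, the calculated length 1.17 Å; in eight of ten of the card's reactions B6-H6 measures between 1.35 Å and 1.38 Å; the card's estimate is 1.36 Å, the calculated length 1.38 Å.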